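In `C[C:9](CC1CCCC1)([CH3:5])[N+:8](=[O:6])[O-:4]>>C[C:9](CC1CCCC1)=[CH2:5].[N:8](=[O:6])[OH:4]`, the bond H5-O4 has to form, while H5-C5 and C9-N8 have to break. The step drawn here, read from left to right, is a five-centre loss of nitrous acid from a nitroalkane. The reactant `C[C:9]([CH3:5])(CC1CCCC1)[N+:8](=[O:6])[O-:4]` is a neutral molecule whose nitro group stands on C9 through N8. C9 carries four groups: N8, the methyl carbon C5, a second methyl group, and a methylene group that leads to a cyclopentane ring. C9 has no hydrogen of its own. C5 bears H5 and two further hydrogens. N8 has a formal positive charge and bears O6 through a double bond and O4 through a single bond, and O4 has the formal negative charge. The atoms H5, C5, C9, N8 and O4 are linked in that order in the reactant, and the two ends of this chain, H5 and O4, are the atoms of the new bond. C5-C9 rises to a double bond in `[CH2:5]=[C:9](C)CC1CCCC1`, where C5 is a terminal methylene carbon and C9 bears no nitrogen. N8, O4, O6 and H5 make up the neutral `[O:6]=[N:8][OH:4]`, in which O4 bears the former H5 and neither N8 nor O4 has a formal charge. In this class one molecule passes through the saddle point; level, geometries and harmonic frequencies: B3LYP-D3(BJ)/def2-SVP; an ideal gas, 298.15 K, 1 atm; barriers count from the reactant at its lowest located minimum. A Gibbs free energy of activation adds to the electronic barrier the changes in zero-point energy, thermal enthalpy and, times minus the temperature, entropy. A barrier of 37.3 kcal/mol in free energy stands beside this step's electronic barrier of 42.9 kcal/mol: the correction is -5.6 kcal/mol. -0.8 kcal/mol is the entropy term by itself: translation and nearly all rotation of the single molecule carry through to the saddle point unchanged. Four in five corrections among 94 counted steps of this class fall between -6.4 kcal/mol and -4.5 kcal/mol; the median is -5.3 kcal/mol; the step told here lies inside that range. To estimate a further step of this class, take 5.3 kcal/mol off its electronic barrier and expect to be within 1.1 kcal/mol, as for at least four in five counted steps. Tried on this step: 42.9 kcal/mol with 5.3 kcal/mol taken off comes to 37.6 kcal/mol; the calculation gives 37.3 kcal/mol: 0.3 kcal/mol off, inside the margin.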